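What can be read off the drawing before any energy is asked for? In `COC(=O)[C:1](C#N)=[N+:8]=[N-:3]` the carbon C1 carries an ester group and a cyano group and is joined to N8, which in turn is joined to the terminal N3. In `CC[C:2]#[CH:9]` the carbon C2 bears an ethyl group, while C9 bears only a hydrogen. The product `CC[C:2]1=[CH:9][N:3]=[N:8][C@:1]1(C#N)C(=O)OC` is a ring in which C1 has four substituents. To get there, C1-C2 forms and N3-C9 forms, and the reacting atoms make a ring of five at the transition state, with the ester carbonyl group turned s-trans to the reacting C1-N8 double bond.

How high would one place the saddle point from the structures alone? The forecaster reasoned that the two groups on C1 make the diazo partner the taker of electrons and the alkyne with its ethyl group a mild giver. It reasoned that this pairing should bring the barrier a little under that of a stabilised dipole meeting a plain alkyne. For the reaction energy, the forecaster argued that two pi bonds are traded for two sigma bonds, so a strongly negative value was expected. It thought that the stabilisation given up by the dipole and the quaternary carbon would take some of this back.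

What must be fixed before an energy means anything? The convention: unless something else is named, an energy here is an electronic energy at ωB97M-V/def2-TZVP on geometries from B3LYP-D3(BJ)/def2-SVP in the gas phase, and a barrier is counted from the separated molecules. With that settled, the calculation finds a 21.4 kcal/mol barrier in electronic energy above the separated molecules at ωB97M-V/def2-TZVP//B3LYP-D3(BJ)/def2-SVP in the gas phase. On the barrier, the blind forecast of 15.0 kcal/mol for the barrier in electronic energy above the separated molecules at ωB97M-V/def2-TZVP//B3LYP-D3(BJ)/def2-SVP in the gas phase lies 6.4 kcal/mol under the calculated value. The two sides of the step are separated by a -43.3 kcal/mol reaction energy in electronic energy between the separate, relaxed molecules of the two sides at ωB97M-V/def2-TZVP//B3LYP-D3(BJ)/def2-SVP in the gas phase. The blind forecast of -40.0 kcal/mol for the reaction energy in electronic energy between the separate, relaxed molecules of the two sides at ωB97M-V/def2-TZVP//B3LYP-D3(BJ)/def2-SVP in the gas phase lies 3.3 kcal/mol over the calculated value.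

From where is the count taken? The two partners can also meet in a complex, and from that starting point the same saddle point stands as a 26.4 kcal/mol barrier in electronic energy above the complex of the two partners at ωB97M-V/def2-TZVP//B3LYP-D3(BJ)/def2-SVP in the gas phase. At the geometry's own level, counted from the complex of the two partners the barrier in electronic energy at B3LYP-D3(BJ)/def2-SVP in the gas phase is 7.5 kcal/mol higher than counted from the separated molecules. One caution: in a basis of this size each partner borrows the other's basis functions once the two are close, which lowers the complex and the transition state by a few kcal/mol against the separated molecules (basis-set superposition).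

What does the choice of level do to the number when the geometries stay untouched? Side by side, with the saddle point and the minima on both sides kept as optimised at B3LYP-D3(BJ)/def2-SVP, the barrier in electronic energy above the separated molecules in the gas phase comes to 15.2 kcal/mol at B3LYP-D3(BJ)/def2-SVP, 18.8 kcal/mol at B3LYP-D3(BJ)/def2-TZVP, 21.6 kcal/mol at ωB97X-D/6-311+G(d,p), 19.9 kcal/mol at ωB97X-D/def2-SVP and 21.4 kcal/mol at ωB97M-V/def2-TZVP. Against the geometry's own level each shift can be stated singly. For the basis set alone, in electronic energy in the gas phase, the change from B3LYP-D3(BJ)/def2-SVP to B3LYP-D3(BJ)/def2-TZVP//B3LYP-D3(BJ)/def2-SVP raises the barrier, counted from the separated molecules, by 3.6 kcal/mol. For the other functional in the same basis, in electronic energy in the gas phase, the change from B3LYP-D3(BJ)/def2-SVP to ωB97X-D/def2-SVP//B3LYP-D3(BJ)/def2-SVP raises the barrier, counted from the separated molecules, by 4.7 kcal/mol. Finally, in electronic energy in the gas phase, the change from B3LYP-D3(BJ)/def2-SVP to ωB97X-D/6-311+G(d,p)//B3LYP-D3(BJ)/def2-SVP raises the barrier, counted from the separated molecules, by 6.4 kcal/mol.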